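The 3-furyl reactant is `C[N+:5](C)([O-:9])[CH2:8]/[CH:7]=[CH:4]/c1ccoc1`, and its cyclopropyl counterpart is `C[N+:5](C)([O-:9])[CH2:8]/[CH:7]=[CH:4]/C1CC1`. In both, the formally positive nitrogen N5 carries two methyl groups, the formally negative oxygen O9 and the methylene carbon C8. C8 is joined to C7, and C7 is joined by a double bond to C4. The two molecules differ in the group on C4 and in nothing else. The 3-furyl group is a five-membered ring with one ring oxygen, attached through a ring carbon, and the cyclopropyl group is a three-membered carbon ring. The step, drawn for the 3-furyl member, is `C[N+:5](C)([O-:9])[CH2:8]/[CH:7]=[CH:4]/c1ccoc1>>C[N:5](C)[O:9][C@H:4](c1ccoc1)[CH:7]=[CH2:8]`. Read from left to right, C4-O9 forms and C8-N5 breaks, while C7-C8 rises to a double bond and C4-C7 drops to a single bond. The varied group therefore stands directly on an atom that gains a bond.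

The forecaster reasoned that the 3-furyl ring would extend the conjugated system of the alkene and would stabilise the charge and radical character developing at C4. The transition state should profit from this conjugation more than the reactant. A cyclopropyl ring should also help through its bent bonds, but the forecaster judged it weaker than the furyl ring. The forecaster expected the 3-furyl member to have the lower barrier, and it guessed a size for the gap.

Unless something else is named, barriers are counted from the reactant at its lowest located minimum and given in electronic energy, in the gas phase, at ωB97M-V/def2-TZVP//B3LYP-D3(BJ)/def2-SVP. On the order of the two members, the blind forecast that the 3-furyl member would have the lower barrier does not hold: the barrier in electronic energy above the reactant at its lowest located minimum at ωB97M-V/def2-TZVP//B3LYP-D3(BJ)/def2-SVP in the gas phase for the 3-furyl member, 23.6 kcal/mol, is higher than that for the cyclopropyl member, 20.1 kcal/mol. The blind forecast of 2.0 kcal/mol for the gap by which the 3-furyl member would lie below the other, both barriers taken in electronic energy above the reactant at its lowest located minimum at ωB97M-V/def2-TZVP//B3LYP-D3(BJ)/def2-SVP in the gas phase, came out 5.5 kcal/mol too large. The barrier in electronic energy above the reactant at its lowest located minimum at ωB97M-V/def2-TZVP//B3LYP-D3(BJ)/def2-SVP in the gas phase of the 3-furyl member lies 3.5 kcal/mol above that of the cyclopropyl member.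

The transition states come next, and the inquiry begins at the bond that forms on the carbon bearing the varied group. The cyclopropyl member has C4-O9 at 2.17 Å at the transition state of the cyclopropyl member, and the 3-furyl member has C4-O9 at 2.20 Å at the transition state of the 3-furyl member. At the other end of the three-carbon unit stands the bond that breaks, and there C8-N5 at the transition state of the cyclopropyl member, 2.18 Å, is shorter than that bond at the transition state of the 3-furyl member, 2.23 Å.

How far has each bond come? Bond orders are Wiberg bond orders in the IAO basis, at B3LYP-D3(BJ)/def2-SVP. At the transition state of the cyclopropyl member, C8-N5 is further along than C4-O9, and at the transition state of the 3-furyl member, C8-N5 is further along than C4-O9. Across the pair, the two members are about the same in the mean share of their change in bond order that the two forming and breaking bonds have made and the synchronicity, all at the transition state. Where on the path do the two saddle points stand? The transition state is central in both members. And where does the step end? The reaction energy in electronic energy between the reactant and the product, each at its lowest located minimum at ωB97M-V/def2-TZVP//B3LYP-D3(BJ)/def2-SVP in the gas phase for the cyclopropyl member, -12.3 kcal/mol, is lower than that for the 3-furyl member, -8.6 kcal/mol. A second level of theory completes the comparison: the barrier in electronic energy above the reactant at its lowest located minimum at B3LYP-D3(BJ)/def2-SVP in the gas phase for the cyclopropyl member, 9.9 kcal/mol, is lower than that for the 3-furyl member, 11.8 kcal/mol.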